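At the reactant end of the path, before any bond has started to change, there is one molecule and one reacting ring. The step as drawn is `O=[S:6]1(=O)[CH2:10][CH:2]=[CH:3][CH:4]=[C:7](c2ccoc2)[CH2:5]1>>O=[S:6]=O.c1cc([C:7](/[CH:4]=[CH:3]\[CH:2]=[CH2:10])=[CH2:5])co1`. As drawn, from left to right, this step is a cheletropic loss of sulfur dioxide from a 2,7-dihydrothiepine 1,1-dioxide to a hexa-1,3,5-triene whose middle double bond is cis along the chain.

What does the ring hold? It has seven atoms, and going round from the sulfur they are S6, C10, C2, C3, C4, C7 and C5, then back to S6. S6 carries two oxygen atoms, each drawn with a double bond, and its two ring neighbours are carbons, C10 and C5. Both of these are methylene carbons with two hydrogens each. Between them runs a chain of four carbons: C2 is double-bonded to C3, C4 is double-bonded to C7, and a single bond joins C3 to C4.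

What stands on or next to the reacting atoms? C10 carries its two hydrogens and no other group, and its carbon neighbour C2 bears one hydrogen. C5 also carries two hydrogens, but its carbon neighbour C7 bears a furan ring and no hydrogen. The furan is joined to C7 through a ring carbon that has no bond to the furan oxygen. The two carbons on the sulfur therefore differ as drawn: the furan ring stands next to C5, and on the path from C10 it is four carbons away.

Which bonds break? There are two, C10-S6 and C5-S6. Both are bonds to S6, so the sulfur leaves the ring with its two oxygens as sulfur dioxide. Nothing new joins atoms that were apart in the ring.

What becomes of the six carbons left behind? They are an open chain running C10, C2, C3, C4, C7, C5, with a methylene carbon at each end. C10-C2 rises to a double bond, C3-C4 rises to a double bond, and C7-C5 rises to a double bond. C2-C3 drops to a single bond, and C4-C7 drops to a single bond. The furan ring stays on C7 with its own bonds drawn alike on both sides.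

The path joins these two ends: one molecule at the reactant end, and at the other end two separate molecules, the triene bearing the furan ring on C7 and sulfur dioxide.

How far a bond has come means the share that it has made of its change in Wiberg bond order between the path's two ends; energies are electronic, at B3LYP-D3(BJ)/def2-SVP, in the gas phase, counted from the minimum at the reactant end of the path. This step's barrier is 19.8 kcal/mol and its reaction energy +11.1 kcal/mol. At the saddle point C10-S6 measures 2.55 Å (bond order 0.18) and C5-S6 measures 2.12 Å (bond order 0.44).

On the mean the two breaking bonds have come 60% of their way at the saddle point; the 106 steps of its class computed alike show a median of 64%, eight of ten between 59% and 67%: this step lies at the lower edge of that span, within a point of its end. These steps split at their median reaction energy, +12.3 kcal/mol: the less uphill half has its saddle points at a median of 63%, the other half at 65%: 2 points apart, the less uphill half the less far along, but step by step the tie is weak (a correlation of +0.47 between reaction energy and progress; under +0.50): in this class the two halves do not part clearly; this step is of the less uphill half. Beside two other classes computed alike, from the most downhill on, each with its median reaction energy and the median of how far the bonds have come at its saddle points: a 1,3-dipolar cycloaddition of an azomethine ylide to an alkene, 263 steps: -43.1 kcal/mol, 26%; a hetero-Diels-Alder reaction of a heterodiene with an alkene, 153 steps: -28.7 kcal/mol, 36%; this step's class, 106 steps: +12.3 kcal/mol, 64%. Within 5 points of the median of this step's class: there lie eight of ten or more of its steps, and so much a next step of the class has to allow for. On the same geometries the more reliable ωB97M-V/def2-TZVP gives this step a barrier of 36.7 kcal/mol and a reaction energy of +21.6 kcal/mol. At ωB97M-V/def2-TZVP the median reaction energy for this step's class would be about +22 kcal/mol in place of +12.3 kcal/mol. At ωB97M-V/def2-TZVP the median reaction energy for the 1,3-dipolar cycloaddition of an azomethine ylide to an alkene would be about -52 kcal/mol in place of -43.1 kcal/mol.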